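Student: I have this silicon reaction in front of me; which bonds change, and what should I look for along the path?

Tutor: Let us take it slowly and begin with the drawing, `CS[Si:6]SC.C[SiH3:1]>>CS[SiH:6](SC)[SiH2:1]C`. On the left stands Si6 with two methylthio groups, each joined to it through sulfur, and those two bonds are all it has as drawn. Beside it stands the second molecule, whose Si1 bears a methyl group, two hydrogens and H1. On the right Si6 holds both methylthio groups, Si1 and the former H1, and it now has four bonds as drawn. Si1 keeps its methyl group and its two other hydrogens. Compare the two sides and the changes can be read off: Si6-Si1 forms, Si6-H1 forms and Si1-H1 breaks.

As drawn, from left to right, this step is an insertion of a silylene into the Si-H bond of a hydrosilane. The silylene in this step bears a hetero atom on its silicon.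

Here is what a forecaster expected from these structures alone. The forecaster reasoned that the sulfur lone pairs would donate into the empty orbital on Si6. It reasoned that this donation should push the barrier above that of an unsubstituted silylene and keep it below that of a diamino-substituted centre. The forecaster pictured the bonding pair of Si1-H1 reaching toward Si6. H1 would then begin to bridge, and Si6-H1 would change before Si1-H1. The Si6-Si1 bond should close in a separate later phase, and the path should therefore run in two stages. The forecaster inferred from the strongly exothermic net change that the transition state should lie early.

Now to the calculation: what follows is electronic energy at B3LYP-D3(BJ)/def2-SVP in the gas phase wherever nothing else is named, with each barrier counted from the complex of the two partners. The bond orders are of Wiberg's kind, in the IAO basis.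

In the calculation, the atoms to watch are Si6, Si1 and H1: 24% into the stretch of the path in which the bonds change, the electronic energy at B3LYP-D3(BJ)/def2-SVP in the gas phase stands at 9.7 kcal/mol above the complex of the two partners; Si6-Si1 is 3.08 Å long (bond order 0.11), Si6-H1 is 2.14 Å long (0.14), Si1-H1 is 1.51 Å long (0.81).

Where does the transition state lie? The transition state comes at 78% of the stretch of the path in which the bonds change. At that saddle point the atoms to read are again Si6, Si1 and H1: 78% into the stretch of the path in which the bonds change, the electronic energy at B3LYP-D3(BJ)/def2-SVP in the gas phase stands at 20.7 kcal/mol above the complex of the two partners; Si6-Si1 is 2.42 Å long (bond order 0.60), Si6-H1 is 1.65 Å long (0.60), Si1-H1 is 1.77 Å long (0.34). On its place by bond order, the blind forecast that the transition state would be early does not hold: the three forming and breaking bonds have made 65% of their change in bond order at the transition state, on average: by that measure (under 40% early, over 60% late) it is late; where it lies on the way, in per cent of the stretch, is another measure.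

How high is that saddle point? The calculation gives a 17.5 kcal/mol barrier in electronic energy above the complex of the two partners at ωB97M-V/def2-TZVP//B3LYP-D3(BJ)/def2-SVP in the gas phase. The path's own summit comes out as a 20.7 kcal/mol barrier in electronic energy above the complex of the two partners at B3LYP-D3(BJ)/def2-SVP in the gas phase. The blind forecast of 11.0 kcal/mol for the barrier in electronic energy above the complex of the two partners at B3LYP-D3(BJ)/def2-SVP in the gas phase was 9.7 kcal/mol too low.

And do the bonds change together or one after the other? The blind forecast that Si6-H1 would change before Si1-H1 along the path stays open: the calculation does not settle it. Si6-H1 and Si1-H1 are about equally far along at the transition state. Bond by bond, Si6-Si1 reaches half of its change at 71% of the stretch of the path in which the bonds change, Si6-H1 reaches half of its change at 71% of that stretch, and Si1-H1 reaches half of its change at 72% of that stretch. On the shape of the path: the blind forecast that the path would run in two stages does not hold: along the path the bonds change in one stage.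

Finally, the point at 78% of the stretch of the path in which the bonds change is not the path's end: its energy stands 45.1 kcal/mol above the minimum at the product end of the path. The step as a whole shows a -24.4 kcal/mol reaction energy in electronic energy between the minima at the two ends of the path at B3LYP-D3(BJ)/def2-SVP in the gas phase.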